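The forecaster could see the drawn structures and which bonds change, and it could see no number from the calculation. You can read the same view here: `[C@@H](CCC=C(C)C)([C@H]1[C@@H:4]([C@H:8](C(=CC1)C)[O:2][C:7](C)=[O:9])O)C>>[OH:9][C:7](C)=[O:2].C1(C)=CC[C@@H]([C@@H](CCC=C(C)C)C)[C:4](O)=[CH:8]1`. In kind, the step is a loss of acetic acid from an acetate.

Now read the labels. C8 carries the acetate through O2, with C7 as the carbonyl carbon and O9 as its carbonyl oxygen. Next to C8 in the ring stands C4, which bears a hydroxyl group and H4. On the other side of C8 lies the ring alkene carbon with its methyl group. On the right, the former H4 stands on O9 in acetic acid, and C8 and C4 share a double bond. So O9-H4 forms, and O2-C8 and C4-H4 break. C8-C4 becomes double, C7-O2 rises to a double bond, and C7-O9 becomes single.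

How would you estimate the barrier from that view alone? The forecaster pictured O9 pulling H4 off C4 in a cyclic transition state. The forecaster reasoned that a secondary allylic C8 would lower the climb, since a polarised transition state should gain allylic delocalisation. It argued that the lone pairs of the hydroxyl group on C4 should help the developing double bond. It also reasoned that the same group would withdraw electrons next to the cationic centre. And the proton? The forecaster expected H4 to lie slightly closer to C4 than to O9. It reasoned that a stabilised C8 would let the transfer remain incomplete.

Now to the calculation; take the setting: gas-phase free energy (1 atm, 298 K, low modes treated after Grimme), with barriers counted from the path's first minimum. The origin of the energies and geometries is OrbMol v2, which is a neural network potential. The potential imitates ωB97M-V/def2-TZVPD. A small network taught on like steps at the potential's target DFT level adjusted the electronic energies and left the geometries unchanged.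

How high is the step? The calculation assigns it a 42.7 kcal/mol barrier. The blind guess of 39.0 kcal/mol for the barrier came out 3.7 kcal/mol too low. And the balance between the two sides? The step carries an energy of reaction of 4.2 kcal/mol from one end of the path to the other, where the products lie together as one complex. The barrier belongs to a single initial conformer.

Turn next to the geometry. The Wiberg bond orders stem from GFN2-xTB. Begin with the carbon-oxygen bond that breaks, O2-C8. The reactant has O2-C8 at 1.46 Å in the path's first minimum, and the saddle point has O2-C8 at 2.29 Å at the saddle point. The same structure gives O2-C8 with a bond order of 0.14.

What about the acetate carbon? The transition state shows C7-O9 with a bond order of 1.38 and C7-O2 with a bond order of 1.55. In the ring, the transition state has C8-C4 with a bond order of 1.31.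

Where is H4? Look at its new partner, O9. The transition state has O9-H4 with a bond order of 0.28. Acetic acid on the right has O9-H4 at 0.98 Å at the product end of the path, and the transition state has an O9-H4 separation of 1.44 Å at the saddle point. The forecast of 1.35 Å for O9-H4 proved 0.09 Å too short.

Now look at the carbon that gives H4 up. The transition state has C4-H4 with a bond order of 0.52. The reactant has a C4-H4 separation of 1.10 Å at the start of the path, and the saddle point has a C4-H4 separation of 1.25 Å at the saddle. The forecast of 1.28 Å for C4-H4 was 0.03 Å too long. Not drawn is a hydrogen bond at the start, from a hydroxyl hydrogen to O9. The correction enters the electronic energy only, and the thermal terms are the potential's own.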